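`CCC[C:6]#[N+:4][CH-:8][C:3]1=[C:10]([CH3:9])CCC1>>CCC/[CH:6]=[N:4]/[CH:8]=[C:3]1/CCC[C:10]1=[CH2:9]`

`Fc1c(F)c(F)c([C:6]#[N+:4][CH-:8][C:3]2=[C:10]([CH3:9])CCC2)c(F)c1F>>Fc1c(F)c(F)c(/[CH:6]=[N:4]/[CH:8]=[C:3]2/CCC[C:10]2=[CH2:9])c(F)c1F`

One class holds both reactions shown: taken from left to right as drawn, either one is a [1,6] shift of hydrogen from a methyl group, cis to the dipole on the far carbon of the vinyl group, to the nitrile carbon of a C-vinyl nitrile ylide, giving a 2-azatriene.

Both members are built on one frame: a five-membered carbon ring with a side chain that ends in a nitrile ylide unit. On the left-hand side of each reaction, the ring atoms C3 and C10 are joined by a double bond. C10 carries the methyl carbon C9, which holds H9. C3 carries C8, a carbon with a formal negative charge. C8 is bonded to N4, which has a formal positive charge and is in turn bonded to the nitrile carbon C6. The right-hand side of each reaction is the neutral product, with both formal charges gone. The former H9 is now bonded to C6: H9-C6 is the new bond, and H9-C9 is lost, so C9 is a methylene end. C9-C10 rises to a double bond, C3-C8 rises to a double bond, and C10-C3 drops to a single bond. The carbon-nitrogen triple bond of the left-hand side is drawn as a double bond on the right-hand side. The one group changed between the members stands on C6 on both sides: a propyl group in the propyl member, a pentafluorophenyl group in the pentafluorophenyl member. C6 is an atom of the new bond H9-C6, so the changed group sits directly on an atom whose bonds change.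

A difference of 1.0 kcal/mol or less is too close to call; above that, the lower reaction energy is the more negative or less positive one; the structures of reactants and products were optimised once, at B3LYP-D3(BJ)/def2-SVP, and their harmonic frequencies come from that level too; one definition serves both members: right-hand side less left-hand side, taken between the reactant and the product, each at its lowest located minimum; neither the level nor the medium changes: each number is a reaction energy at B3LYP-D3(BJ)/def2-SVP in the gas phase; in the free energies the temperature is 298.15 K and each molecule is an ideal gas at 1 atm.

For the reaction energy in electronic energy the calculation returns -20.0 kcal/mol for the propyl member and -20.9 kcal/mol for the pentafluorophenyl member; with a difference of 0.9 kcal/mol no lower member is named.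

The reaction energies in free energy are -18.2 kcal/mol (the propyl member) and -19.4 kcal/mol (the pentafluorophenyl member); the two differ by 1.2 kcal/mol, with the pentafluorophenyl member the lower.

On paper, the pentafluorophenyl member's reaction forwards and the propyl member's backwards add up to an exchange, whose energy is the pentafluorophenyl member's reaction energy less the propyl member's.

On going from electronic energy to free energy the reaction energy of the propyl member shifts by +1.8 kcal/mol, the one of the pentafluorophenyl member by +1.5 kcal/mol; the difference was -0.9 kcal/mol and becomes -1.2 kcal/mol: a change of 0.3 kcal/mol.

The count for this class covers 123 pairs built from 113 reactions: 0.5 kcal/mol is the median size of a difference's change, 2.1 kcal/mol that of a reaction energy's shift; in eight pairs out of ten the change is 1.0 kcal/mol or less; a lower member is named in electronic energy in 88 pairs; in free energy that member stays lower in 78, gives way in none, and the call is too close in 10; this pair was itself counted for the class.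

For a pair of the class that was not counted, take the difference as it stands in electronic energy and use that value in free energy: eight pairs out of ten stay within 1.0 kcal/mol; in 78 of the 88 ranked pairs the lower member stays the same; one reaction energy alone shifts by 2.1 kcal/mol in the median, at least double the 0.5 kcal/mol of a difference; whether the harmonic treatment is right in itself, these counts do not say.

This pair's own difference changes by 0.3 kcal/mol between the two settings, within the rule's 1.0 kcal/mol; the call is too close in electronic energy; in free energy the lower reaction energy belongs to the pentafluorophenyl member.

How often such an estimate holds was counted on some computed cases of the class; for further cases it may hold less often.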